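The question is which bonds change in the step `C[C:7]([CH3:10])=[C:6](C)[N-:5][N+:3]#[C:2]c1ccc(Br)cc1>>C[C:7](=[CH2:10])/[C:6](C)=[N:5]\[N:3]=[CH:2]\c1ccc(Br)cc1`, between which atoms, and what barrier the calculation gives for it. The bond to be made is H10-C2, and the bond to be broken is H10-C10. As drawn, from left to right, this step is a [1,6] shift of hydrogen from a methyl group, cis to the dipole on the far carbon of the vinyl group, to the nitrile carbon of an N-vinyl nitrile imine, giving an azine. This shift is one of two rival steps of this nitrile imine, and this calculation does not show it to beat the other, ring closure to a 4H-pyrazole. The reactant is neutral overall and bears two formal charges on adjacent atoms: N5 has the negative one and N3 the positive one. N3 is joined to C2 by a triple bond, and C2 carries a para-bromophenyl group and no hydrogen. N5 is bonded to C6, which carries a methyl group and is joined by a double bond to C7. C7 carries two methyl groups, and the one with C10 as its carbon supplies H10. The product is an uncharged azine. H10 passes from C10 to C2, leaving C10 as a methylene end with two hydrogens and giving C2 its one hydrogen. C10-C7 rises to a double bond, and C7-C6 drops to a single bond. C6-N5 rises to a double bond. N3-C2 is drawn triple in the reactant and double in the product. The formal charges on N5 and N3 are gone in the product. Counted from C10 to C2, the chain that carries these changes runs through C7, C6, N5 and N3. One level serves throughout, B3LYP-D3(BJ)/def2-SVP, and the energies are electronic; no structure was relaxed in a solvent model: each such model acts on the gas-phase geometries as they are; as its zero a barrier has the reactant at its lowest located minimum. For this step the calculation gives a barrier of 22.7 kcal/mol in the gas phase and of 22.6 kcal/mol in a conductor-like polarizable continuum model of toluene, and the shift is -0.1 kcal/mol. With 99 steps of this class counted, the shift of the barrier has -0.3 kcal/mol as its median and -0.5 kcal/mol to -0.1 kcal/mol as the span of eight in ten; this step is one of the counted; it lies at the upper edge of that span. Where a further step of this class comes in, the barrier in the gas phase less 0.3 kcal/mol serves as the estimate of the one in the conductor-like model of toluene, the margin being 0.2 kcal/mol, the span's greatest distance from the median; the margin is as wide as the shift scatters in the class and says nothing of a model's accuracy; at 0.2 kcal/mol the margin is over half of the median's 0.3 kcal/mol: the rule says which way the barrier shifts rather than how far. This step's barrier by the rule is 22.7 kcal/mol less 0.3 kcal/mol, which is 22.4 kcal/mol; computed in the conductor-like model of toluene, the barrier is 22.6 kcal/mol, and that leaves 0.2 kcal/mol, inside the margin; without the 0.3 kcal/mol of the rule the gap is 0.1 kcal/mol, the smaller of the two: here the 0.3 kcal/mol takes the estimate further off.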